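`Clc1ccccc1[C:8]1=[C:2](Cl)[C:3](=[O:6])[C:5](=[O:10])[O:9]1`

An ortho-chlorophenyl group sits on C8 and a chlorine atom sits on C2, and a double bond joins these two carbons. C2 is also bonded to the carbonyl carbon C3, which bears O6. C8 is also bonded to the ring oxygen O9, and O9 is bonded to C5, a second carbonyl carbon, which bears O10. C3 and C5 are bonded to each other, a pair of adjacent carbonyl groups. The ring has five atoms.

The reaction as drawn is `Clc1ccccc1[C:8]1=[C:2](Cl)[C:3](=[O:6])[C:5](=[O:10])[O:9]1>>[O+:10]#[C-:5].Clc1ccccc1[C:8](=[O:9])[C:2](Cl)=[C:3]=[O:6]`.

As drawn, from left to right, this step is a loss of carbon monoxide from a furan-2,3-dione to an alpha-oxoketene.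

What leaves the ring? C5 and O10 depart as one molecule of carbon monoxide. Two bonds break: O9-C5 and C5-C3. In the carbon monoxide, C5-O10 is drawn as a triple bond, with a formal positive charge on O10 and a formal negative charge on C5.

What becomes of the remaining atoms? They form an open chain, in which C8, C2, C3 and O9 no longer belong to any ring. O9-C8 rises to a double bond. C2-C8 drops to a single bond. C3-C2 rises to a double bond.

What stands at each reacting carbon on the product side? C8 is a ketone carbon, bonded to O9, the ortho-chlorophenyl group and C2. C2 bears the chlorine atom and is singly bonded to C8. C3 is doubly bonded to both C2 and O6, and this chain of atoms is the ketene unit.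

Electronic energies in the gas phase are used throughout; a reaction energy is the difference between the separate, relaxed molecules of the two sides; one set of geometries, optimised at B3LYP-D3(BJ)/def2-SVP, serves both levels.

This step's reaction energy is 23.0 kcal/mol at B3LYP/def2-SVP and 25.8 kcal/mol at B3LYP-D3(BJ)/def2-SVP: a shift of +2.8 kcal/mol.

Over 350 counted steps of this class, the shift has a median of +3.0 kcal/mol, eight of ten from +2.6 kcal/mol to +3.2 kcal/mol; this step, one of those counted, lies inside that span.

For a further step of this class, add 3.0 kcal/mol to its reaction energy at B3LYP/def2-SVP to estimate the one at B3LYP-D3(BJ)/def2-SVP; the margin is 0.4 kcal/mol, that span's farthest reach from its median; the margin is on the shift between the two levels alone, not on how accurate either level is.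

Worked on this step, 23.0 kcal/mol plus 3.0 kcal/mol makes 26.0 kcal/mol, against 25.8 kcal/mol at B3LYP-D3(BJ)/def2-SVP, a gap of 0.2 kcal/mol, inside the margin. B3LYP-D3(BJ)/def2-SVP puts this step's reaction energy too high: on the same geometries ωB97M-V/def2-TZVP gives +18.1 kcal/mol.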